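`Clc1ccccc1[N:7]=[N+:8]=[N-:1].COC[C:3]#[CH:9]`

In the azide, N7 carries an ortho-chlorophenyl ring and N1 is the free terminal nitrogen. In the alkyne, C3 carries the methoxymethyl group and C9 carries a hydrogen. The reaction as drawn is `Clc1ccccc1[N:7]=[N+:8]=[N-:1].COC[C:3]#[CH:9]>>COC[c:3]1[n:7](-c2ccccc2Cl)[n:8][n:1][cH:9]1`. Two bonds form, N7-C3 and N1-C9. The product holds a five-membered triazole ring. In that ring, C3 and N7 are adjacent atoms, so the methoxymethyl group and the aryl ring stand on neighbouring positions.

As drawn, from left to right, this step is a 1,3-dipolar cycloaddition of an azide to an alkyne.

The forecaster reasoned that the methoxymethyl group would polarize the triple bond only weakly. The forecaster reasoned that both linear partners would then pay the full cost of bending. The forecaster expected the two neighbouring substituents to raise the barrier further. For the overall energy change, the forecaster reasoned that the closure would trade two pi bonds for two strong single bonds. It expected the loss of the azide's instability to add to that gain. The adjacent substituents should slightly reduce the energy released.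

For the numbers that follow, energies are given in electronic energy at ωB97M-V/def2-TZVP//B3LYP-D3(BJ)/def2-SVP in the gas phase and a barrier is counted from the separated molecules, unless something else is named. The calculation yields a barrier that comes to 15.8 kcal/mol above the separated molecules, in electronic energy at ωB97M-V/def2-TZVP//B3LYP-D3(BJ)/def2-SVP in the gas phase. For the height of the saddle point, the blind forecast of 26.0 kcal/mol for the barrier in electronic energy above the separated molecules at ωB97M-V/def2-TZVP//B3LYP-D3(BJ)/def2-SVP in the gas phase came out 10.2 kcal/mol too high.

The same saddle point can be quoted in further kinds of energy. Zero-point energy is the vibrational energy that a molecule keeps even in its lowest vibrational state. Including this term brings a barrier that comes to 16.9 kcal/mol above the separated molecules, in electronic energy with zero-point energy at ωB97M-V/def2-TZVP//B3LYP-D3(BJ)/def2-SVP in the gas phase. The thermal terms enter next, with a barrier that comes to 16.4 kcal/mol above the separated molecules, in enthalpy at ωB97M-V/def2-TZVP//B3LYP-D3(BJ)/def2-SVP in the gas phase. The ladder then reaches a barrier that comes to 29.9 kcal/mol above the separated molecules, in free energy (harmonic, 1 atm) at ωB97M-V/def2-TZVP//B3LYP-D3(BJ)/def2-SVP in the gas phase. A different treatment of the low vibrational modes leaves a barrier that comes to 30.7 kcal/mol above the separated molecules, in free energy (low modes after Grimme, 1 atm) at ωB97M-V/def2-TZVP//B3LYP-D3(BJ)/def2-SVP in the gas phase. Changing the standard state gives a barrier that comes to 28.0 kcal/mol above the separated molecules, in free energy (harmonic, 1 M) at ωB97M-V/def2-TZVP//B3LYP-D3(BJ)/def2-SVP in the gas phase. With both changes in place, the calculation arrives at a barrier that comes to 28.8 kcal/mol above the separated molecules, in free energy (low modes after Grimme, 1 M) at ωB97M-V/def2-TZVP//B3LYP-D3(BJ)/def2-SVP in the gas phase.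

What remains is where the step leads. The step ends with a reaction energy of -67.8 kcal/mol between the minima at the two ends of the path, in electronic energy at ωB97M-V/def2-TZVP//B3LYP-D3(BJ)/def2-SVP in the gas phase. The geometry method alone gives a reaction energy of -64.2 kcal/mol between the minima at the two ends of the path, in electronic energy at B3LYP-D3(BJ)/def2-SVP in the gas phase. The step also has a reaction energy of -75.1 kcal/mol between the separate, relaxed molecules of the two sides, in electronic energy at ωB97M-V/def2-TZVP//B3LYP-D3(BJ)/def2-SVP in the gas phase. The blind forecast of -55.0 kcal/mol for the reaction energy in electronic energy between the separate, relaxed molecules of the two sides at ωB97M-V/def2-TZVP//B3LYP-D3(BJ)/def2-SVP in the gas phase came out 20.1 kcal/mol too high.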